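`N#C[c:2]1[cH:3][cH:6]o[cH:9]1.O=[N+]([O-])[CH:4]=[CH2:5]`

Two new carbon-carbon bonds have to be made here: C6-C5 forms and C9-C4 forms. They join the furan `N#C[c:2]1[cH:3][cH:6]o[cH:9]1` to the nitroalkene `O=[N+]([O-])[CH:4]=[CH2:5]`. C6 and C9 are the two ring carbons next to the furan oxygen, and the cyano group stands on C2, the neighbour of C9. In the alkene, C4 carries the nitro group and C5 is the methylene end. C5-C4 drops to a single bond. Inside the furan, C6-C3 drops to a single bond, C2-C9 drops to a single bond, and C3-C2 rises to a double bond. The product is the oxygen-bridged bicycle `N#C[C:2]1=[CH:3][C@H:6]2[CH2:5][C@@H:4]([N+](=O)[O-])[C@@H:9]1O2`, with the nitro-bearing carbon C4 attached to C9, on the side of the cyano group.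

At the saddle point the reacting atoms form a ring of six atoms, and its shape is endo. That saddle point and the minima on both sides were optimised at B3LYP-D3(BJ)/def2-SVP. The other levels are single points on those geometries.

How high is the barrier, what does the reaction give back, and how does each number depend on the level that is named with it? One convention is needed for the energies: what follows is electronic energy at B3LYP-D3(BJ)/def2-SVP in the gas phase wherever nothing else is named, with each barrier counted from the separated molecules.

The geometry's own level yields a 14.2 kcal/mol barrier in electronic energy above the separated molecules at B3LYP-D3(BJ)/def2-SVP in the gas phase. For the whole step it gives a reaction energy of -11.9 kcal/mol in electronic energy between the separate, relaxed molecules of the two sides at B3LYP-D3(BJ)/def2-SVP in the gas phase.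

Next I take the level with the nearest name, and there going from B3LYP-D3(BJ)/def2-SVP to B3LYP/6-31G(d)//B3LYP-D3(BJ)/def2-SVP, in electronic energy in the gas phase, raises the barrier, counted from the separated molecules, by 7.8 kcal/mol. The energy of the step is then a reaction energy of -5.8 kcal/mol in electronic energy between the separate, relaxed molecules of the two sides at B3LYP/6-31G(d)//B3LYP-D3(BJ)/def2-SVP in the gas phase.

Then comes the other level in the small basis set, where going from B3LYP-D3(BJ)/def2-SVP to PBE0-D3(BJ)/def2-SVP//B3LYP-D3(BJ)/def2-SVP, in electronic energy in the gas phase, lowers the barrier, counted from the separated molecules, by 3.6 kcal/mol. Its single points leave a reaction energy of -20.8 kcal/mol in electronic energy between the separate, relaxed molecules of the two sides at PBE0-D3(BJ)/def2-SVP//B3LYP-D3(BJ)/def2-SVP in the gas phase.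

What of the three remaining levels? For one of them, going from B3LYP-D3(BJ)/def2-SVP to M06-2X/6-311+G(d,p)//B3LYP-D3(BJ)/def2-SVP, in electronic energy in the gas phase, raises the barrier, counted from the separated molecules, by 1.5 kcal/mol. For another, going from B3LYP-D3(BJ)/def2-SVP to ωB97X-D/def2-TZVP//B3LYP-D3(BJ)/def2-SVP, in electronic energy in the gas phase, raises the barrier, counted from the separated molecules, by 6.5 kcal/mol. For the third, going from B3LYP-D3(BJ)/def2-SVP to ωB97M-V/def2-TZVP//B3LYP-D3(BJ)/def2-SVP, in electronic energy in the gas phase, raises the barrier, counted from the separated molecules, by 4.3 kcal/mol.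

Anyone quoting a barrier for this cycloaddition has to quote the level with it, and the full set stands side by side as follows: on the geometries optimised at B3LYP-D3(BJ)/def2-SVP, the saddle point's and those of the minima on both sides, the barrier in electronic energy above the separated molecules in the gas phase comes to 14.2 kcal/mol at B3LYP-D3(BJ)/def2-SVP, 22.0 kcal/mol at B3LYP/6-31G(d), 15.6 kcal/mol at M06-2X/6-311+G(d,p), 10.5 kcal/mol at PBE0-D3(BJ)/def2-SVP, 18.5 kcal/mol at ωB97M-V/def2-TZVP and 20.7 kcal/mol at ωB97X-D/def2-TZVP.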